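`FC(F)(F)/[CH:4]=[CH:6]/[CH:1]=[CH2:2].O=[N+]([O-])[CH:3]=[CH2:7]`

In both reactions the same alkene, `[CH2:7]=[CH:3][N+](=O)[O-]`, meets a diene, and the same atoms react. C2, the methylene end of the diene, bonds to C7, the methylene end of the alkene. C4, the other diene end, bonds to C3, the carbon that carries the nitro group. Two bonds form, C2-C7 and C4-C3, a ring of six atoms closes, and C1-C6 rises to a double bond, while C1-C2, C4-C6 and C3-C7 drop to single bonds. In both reactions the transition state is exo, with the reacting atoms in a ring of six atoms.

One thing differs: the group on C4. The trifluoromethyl member starts from `[CH2:2]=[CH:1]/[CH:6]=[CH:4]/C(F)(F)F`, the methoxymethyl member from `[CH2:2]=[CH:1]/[CH:6]=[CH:4]/COC`. C4 gains a bond in this step, and the group stands directly on that reacting atom.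

A sceptic wants three things settled before saying anything about that group. Does the barrier respond to it, and by how much? Do the two new bonds look different at the two transition states? Does the end point of the step move?

Start with the energy, and with what the energy means: the level is ωB97M-V/def2-TZVP//B3LYP-D3(BJ)/def2-SVP in the gas phase and the energies are given in electronic energy, unless something else is named; a barrier is counted from the separated molecules. From the trifluoromethyl member to the methoxymethyl member the barrier in electronic energy above the separated molecules at ωB97M-V/def2-TZVP//B3LYP-D3(BJ)/def2-SVP in the gas phase goes down by 5.6 kcal/mol, from 18.1 kcal/mol to 12.5 kcal/mol.

That gives the size of the effect. What has to be known next is the shape of each transition state, bond by bond. The group stands on C4. The bond to ask about next is C4-C3, the one that this very atom forms. How long is it in each member? C4-C3 at the transition state of the methoxymethyl member, 2.54 Å, is longer than that bond at the transition state of the trifluoromethyl member, 2.46 Å.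

A distance at one bond needs the other new bond in the same structure beside it. C2-C7 lies at the opposite end of the diene from the group. How do the two distances stand within each member? C2-C7 at the transition state of the trifluoromethyl member, 2.11 Å, is shorter than C4-C3, 2.46 Å, and C2-C7 at the transition state of the methoxymethyl member, 2.08 Å, is shorter than C4-C3, 2.54 Å.

Distances are one measure of progress. The other is the bond order, and the bond orders are of Wiberg's kind, in the IAO basis, at B3LYP-D3(BJ)/def2-SVP. With that measure in hand, what do the two members share? The two members are about the same in the C2-C7 distance and the mean share of their change in bond order that the two forming bonds have made, all at the transition state. What remains open is how evenly the two bonds change. The synchronicity at the transition state of the methoxymethyl member, 0.64, is smaller than that at the transition state of the trifluoromethyl member, 0.76. In the methoxymethyl member, which of the two new bonds has come further? At the transition state of the methoxymethyl member, C4-C3 is less advanced than C2-C7. And where on the path do the two saddle points lie? The transition state is early in both members.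

The third question remains: has the end of the step moved? The reaction energy in electronic energy between the separate, relaxed molecules of the two sides at ωB97M-V/def2-TZVP//B3LYP-D3(BJ)/def2-SVP in the gas phase for the trifluoromethyl member, -50.2 kcal/mol, and that for the methoxymethyl member, -51.2 kcal/mol, are about the same.

Does the barrier go along with the C4-C3 distance in this pair?

In this pair the lower barrier in electronic energy above the separated molecules at ωB97M-V/def2-TZVP//B3LYP-D3(BJ)/def2-SVP in the gas phase goes with the longer C4-C3 distance at the transition state.

The geometry's own level gives a second pair of energies. The barrier in electronic energy above the separated molecules at B3LYP-D3(BJ)/def2-SVP in the gas phase for the methoxymethyl member, 4.0 kcal/mol, is lower than that for the trifluoromethyl member, 10.1 kcal/mol.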